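`Fc1c(F)c(F)c([C:1]#[C:7][CH2:5][B:2]2OCCO2)c(F)c1F.[CH2:6]=[O:8]>>Fc1c(F)c(F)c([C:1](=[C:7]=[CH2:5])[CH2:6][O:8][B:2]2OCCO2)c(F)c1F`

`N#Cc1cccc([C:1]#[C:7][CH2:5][B:2]2OCCO2)c1.[CH2:6]=[O:8]>>N#Cc1cccc([C:1](=[C:7]=[CH2:5])[CH2:6][O:8][B:2]2OCCO2)c1`

The pair shown is made of two reactions of a single class: each time, from left to right as drawn, a propargylboration of an aldehyde, in which the far end of the triple bond takes the carbonyl carbon over a ring of six.

Both reactions have the same carbonyl partner, formaldehyde, with carbon C6 and oxygen O8, and the same chain of atoms in the other molecule: an aryl group on the alkyne carbon C1, the triple bond C1-C7, the methylene carbon C5 on C7, and boron B2 on C5. B2 belongs to a ring of five atoms, with two oxygen atoms and two carbon atoms. The left-hand side of each reaction holds these two separate molecules; the right-hand side holds one molecule, an allene. The right-hand side has two bonds that the left-hand side lacks, C1-C6 and B2-O8, and C5-B2 is gone. C1-C7 is triple on the left and double on the right, C7-C5 rises to a double bond, and O8-C6 drops to a single bond. C5 is now the methylene end of the allene, and C6 and O8 link C1 to B2.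

The one group changed from one member to the other is the aryl group. On both sides of each reaction, it is bonded directly to C1 through one ring carbon, and it therefore sits on an atom whose bonds change. In the pentafluorophenyl member, fluorine atoms occupy all five remaining ring positions, two of them on the ring carbons next to the one bonded to C1. In the 3-cyanophenyl member, the cyano group stands at the meta position, separated from the ring carbon bonded to C1 by one ring carbon.

For both members the reaction energy is taken between the separate, relaxed molecules of the two sides, right-hand side less left-hand side; the same structures, those optimised at B3LYP-D3(BJ)/def2-SVP, are used at both levels; reaction energies are ranked with their signs, the more negative being the lower, and not ranked at 1.0 kcal/mol or less apart; the reaction energies compared are electronic ones, for the gas phase.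

The pentafluorophenyl member has a reaction energy of -46.2 kcal/mol at M06-2X/def2-TZVP, the 3-cyanophenyl member one of -47.6 kcal/mol: the 3-cyanophenyl member is lower in reaction energy by 1.4 kcal/mol.

For the reaction energy at ωB97M-V/def2-TZVP the calculation returns -45.1 kcal/mol for the pentafluorophenyl member and -45.8 kcal/mol for the 3-cyanophenyl member: too close to call, the difference being 0.7 kcal/mol.

On paper, the 3-cyanophenyl member's reaction forwards and the pentafluorophenyl member's backwards add up to an exchange, whose energy is the 3-cyanophenyl member's reaction energy less the pentafluorophenyl member's.

The step from M06-2X/def2-TZVP to ωB97M-V/def2-TZVP changes the reaction energy of the pentafluorophenyl member by +1.1 kcal/mol and that of the 3-cyanophenyl member by +1.8 kcal/mol; the difference reads -1.4 kcal/mol at M06-2X/def2-TZVP and -0.7 kcal/mol at ωB97M-V/def2-TZVP and so changes by 0.7 kcal/mol.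

The count for this class covers 37 pairs built from 41 reactions: 0.5 kcal/mol is the median size of a difference's change, 1.7 kcal/mol that of a reaction energy's shift; in eight pairs out of ten the change is 0.7 kcal/mol or less; ranking is possible at M06-2X/def2-TZVP for 30 pairs: at ωB97M-V/def2-TZVP the ranking comes out the same in 25, opposite in none, too close to call in 5; this pair was itself counted for the class.

For one more pair from the class, carry the difference at M06-2X/def2-TZVP over unchanged; eight times out of ten the difference at ωB97M-V/def2-TZVP lies within 0.7 kcal/mol of that; of the 30 ranked pairs the ranking survives in 25; single reaction energies are shifted at least twice as much, 1.7 kcal/mol against 0.5 kcal/mol in the median; the accuracy of either level is not what these counts test.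

Carried over unchanged, this pair's difference would be off by 0.7 kcal/mol, within the 0.7 kcal/mol allowed; the 3-cyanophenyl member lies lower at M06-2X/def2-TZVP, while at ωB97M-V/def2-TZVP no lower member can be named.

How often such an estimate holds was counted on some computed cases of the class; for further cases it may hold less often.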